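Look first at what is drawn: `C/[CH:9]=[CH:1]/[CH2:2][O:7]/[CH:5]=[CH:4]/c1ccc(O)cc1>>C[C@@H:9]([CH:1]=[CH2:2])[C@H:4](c1ccc(O)cc1)[CH:5]=[O:7]`. You can see a methyl group on C9 and a para-hydroxyphenyl group on C4. C5 carries the ether oxygen O7, and O7 is joined to the methylene carbon C2, which stands next to C1. What must change? C4-C9 forms and O7-C2 breaks. C5-O7 rises to a double bond, C2-C1 rises to a double bond, C4-C5 drops to a single bond and C1-C9 drops to a single bond, and the ether becomes an aldehyde.

As drawn, from left to right, this step is a Claisen-type [3,3]-sigmatropic rearrangement of an allyl vinyl or allyl aryl ether, sulfide or amine.

What would you forecast from the structures alone? One would expect a single event through one cyclic transition state, with no intermediate on the way. The forecaster reasoned that the boat arrangement should be the less favoured geometry and should put the barrier above that of a chair path. It expected the aryl group on C4 to lower the barrier somewhat, and it expected the methyl group on C9 to raise it. Weighed against each other, these effects should leave the barrier close to that of a parent boat. The forecaster reasoned that O7-C2 would change earlier, since the aryl group on C4 should strengthen a dissociative bias. The forecaster judged that the transition state would lie about midway, since the step should release energy but the new bonds would be only partly developed there.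

Now the calculation. The setting, unless another is named: electronic energy, B3LYP-D3(BJ)/def2-SVP, the gas phase, with a barrier measured from the minimum at the reactant end of the path. This step's numbers are for its boat transition state, which lies above the chair. Bond orders are Wiberg bond orders in the IAO basis.

Keep your eye on C4-C9 and O7-C2: at 2% of the stretch of the path in which the bonds change, the electronic energy at B3LYP-D3(BJ)/def2-SVP in the gas phase is 14.2 kcal/mol above the minimum at the reactant end of the path, with C4-C9 at 2.78 Å (bond order 0.02), O7-C2 at 1.52 Å (0.85).

Where does the transition state lie? 39% of the stretch of the path in which the bonds change lies before the transition state. The blind forecast that the transition state would be central holds: early or late is judged here by the bond orders: on average the two forming and breaking bonds have come 46% of their way at the transition state (early under 40%, late over 60%), which makes it central; the place on the way, in per cent of the stretch, is a second measure.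

Do C4-C9 and O7-C2 change in step, or one after the other? The blind forecast that O7-C2 would change before C4-C9 along the path holds: along the path O7-C2 changes before C4-C9. In the computed path, O7-C2 has made half of its change by 28% of the stretch of the path in which the bonds change, and C4-C9 has made half of its change by 63% of that stretch.

And the profile as a whole? The blind forecast that the path would run in one stage holds: the path runs in one stage.

How high is the climb? The calculation arrives at a barrier that comes to 33.7 kcal/mol in electronic energy above the minimum at the reactant end of the path at ωB97M-V/def2-TZVP//B3LYP-D3(BJ)/def2-SVP in the gas phase. Beside it stands a barrier that comes to 26.3 kcal/mol in electronic energy above the minimum at the reactant end of the path at B3LYP-D3(BJ)/def2-SVP in the gas phase. The blind forecast of 32.0 kcal/mol for the barrier in electronic energy above the minimum at the reactant end of the path at B3LYP-D3(BJ)/def2-SVP in the gas phase proved 5.7 kcal/mol too high.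

Now look again at C4-C9 and O7-C2: at 75% of the stretch of the path in which the bonds change, the electronic energy at B3LYP-D3(BJ)/def2-SVP in the gas phase is 17.5 kcal/mol above the minimum at the reactant end of the path, with C4-C9 at 2.06 Å (bond order 0.63), O7-C2 at 2.48 Å (0.05). From the point at 75% of that stretch the energy has 28.4 kcal/mol yet to fall to the minimum at the product end of the path. The whole step has a -10.9 kcal/mol reaction energy in electronic energy between the minima at the two ends of the path at B3LYP-D3(BJ)/def2-SVP in the gas phase.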